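Here is what the forecaster thought on seeing the two structures: the ring with its three nitrogens should act as an electron-poor diene in a cycloaddition, and the alkene should act as an electron-rich partner. Before you follow that reasoning, fix the atoms in your mind. Partner A is `[cH:1]1[cH:6][n:8][n:7][cH:11][n:10]1`, which bears C1, C6, N7, N8, N10 and C11, and partner B is `[CH2:2]=[CH:4]C(C)(C)C`, which bears C2 and C4. In partner A the ring runs C1, C6, N8, N7, C11, N10 and back to C1. C6 has C1 and N8 as neighbours, and C11 sits between N7 and N10. In partner B, C4 carries the tert-butyl group and C2 is the unsubstituted methylene end. Two bonds must form, C6-C4 and C11-C2. C4-C2 drops to a single bond, and N8-N7 and C1-N10 each rise to a double bond.

Which pairing should be the tighter one at the saddle point? The forecaster reasoned that C11 should be the most electron-deficient end of the diene, with its two nitrogen neighbours. It reasoned that C2 should carry the larger lobe of the alkene's highest occupied orbital. That pair, C11 with C2, was expected to have the shorter distance. The forecaster judged C6 to be a weaker acceptor with its one nitrogen neighbour. The tert-butyl group on C4 was thought to lower that carbon's orbital coefficient and to hinder approach, so C6-C4 should stay long.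

And the cost? The forecaster argued that a simple alkyl alkene should be only weakly activated. The ring would have to be disrupted, and the tert-butyl group should add a cost near C6. The forecaster concluded that all three should push the barrier up. Where on the path should the saddle point stand? The forecaster judged that it would be central, with one forming bond advanced, the other barely begun and the ring only partly disrupted.

Now to the calculation, starting with the geometry. The optimised saddle point has a single imaginary frequency of 485i cm-1. Start with the bond at C4: the structure has a C6-C4 distance of 2.22 Å at the transition state. The forecast of 2.60 Å for C6-C4 is 0.38 Å longer than the calculated value. Now the bond at C2: you find a C11-C2 distance of 2.06 Å. The forecast of 2.20 Å for C11-C2 is 0.14 Å longer than the calculated value and counts as a hit. Where do the two distances end up? Next come a C6-C4 distance of 1.58 Å at the product end of the path and a C11-C2 distance of 1.55 Å.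

For the energies you need one convention: unless something else is named, an energy here is an electronic energy at B3LYP-D3(BJ)/def2-SVP in the gas phase, and a barrier is counted from the separated molecules. What is the balance of the whole step? The calculation has a -15.2 kcal/mol reaction energy in electronic energy between the separate, relaxed molecules of the two sides at B3LYP-D3(BJ)/def2-SVP in the gas phase. And how high is the climb? In the calculation, the 24.4 kcal/mol of electronic energy to distort partner A, the 13.9 kcal/mol of electronic energy to distort partner B and the electronic interaction energy of -21.4 kcal/mol between them add up to the barrier of 16.9 kcal/mol in electronic energy above the separated molecules at B3LYP-D3(BJ)/def2-SVP in the gas phase. The blind forecast of 29.0 kcal/mol for the barrier in electronic energy above the separated molecules at B3LYP-D3(BJ)/def2-SVP in the gas phase lies 12.1 kcal/mol over the calculated value. Now compare the two partners: the electronic distortion energy of partner B at B3LYP-D3(BJ)/def2-SVP in the gas phase, 13.9 kcal/mol, is smaller than that of partner A, 24.4 kcal/mol.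

The last question is how far the bonds have come at the saddle point. For that you need one more convention: the bond orders are of Wiberg's kind, in the IAO basis and the charges are IAO charges. Charge passes between the partners: partner A has taken up 0.13 e of charge at the transition state, and partner B has given up 0.13 e of charge at the transition state. Among the bonds that change order, the structure has a bond order of 1.62 for N8-N7 at the transition state, a bond order of 1.64 for C1-N10 and a bond order of 1.46 for C4-C2. The forming bonds stand at a bond order of 0.37 for C6-C4 and a bond order of 0.44 for C11-C2. As a share of the way, C6-C4 has covered 39% of the way to its product bond order, and C11-C2 has covered 46% of the way to its product bond order. The two bonds are thus more evenly advanced than in the forecast, which had one of them barely begun. On average the two forming bonds stand at 43% of their change in bond order. The blind forecast that the transition state would be central holds: the saddle point is central.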